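Start with what the drawing puts on and next to the reacting atoms: `C/[N+:7]([CH2-:1])=[CH:9]\c1ccccc1.CC(=O)[C:8]#[CH:5]>>CC(=O)[C:8]1=[CH:5][C@H:9](c2ccccc2)[N:7](C)[CH2:1]1`. The step drawn here, read from left to right, is a 1,3-dipolar cycloaddition of an azomethine ylide to an alkyne.

What do you see on the left? One molecule has a chain of three atoms, C1, N7 and C9. C1 is a methylene end with the formal negative charge. N7 holds the formal positive charge and a methyl group. C9 is joined to N7 by a double bond and holds a phenyl ring and one hydrogen. The other molecule is a ketone with a terminal triple bond between C8 and C5: C8 holds the acetyl group, and C5 holds one hydrogen.

And on the right? You see one molecule, with no formal charges, built around a ring of five atoms: N7, C1, C8, C5 and C9. Which bonds are new? Two bonds form, C9-C5 and C1-C8. Which bonds are gone? As drawn, no bond breaks. C9-N7 drops to a single bond, and C5-C8 drops to a double bond. What has become of the reacting carbons? C9 is now a stereocentre, drawn with one configuration, holding the phenyl ring and a hydrogen between N7 and C5. C1 is a ring methylene between N7 and C8, and C8 holds the acetyl group on the ring's double bond.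

Reaction energies are differences between the separate, relaxed molecules of the two sides; the comparison is of electronic energies in the gas phase; both levels are run on one set of geometries, from B3LYP-D3(BJ)/def2-SVP. For this step the calculation gives a reaction energy of -82.4 kcal/mol at B3LYP/def2-SVP and of -89.6 kcal/mol at B3LYP-D3(BJ)/def2-SVP: a shift of -7.2 kcal/mol. Among the 482 steps counted for this class, the same change of level shifts the reaction energy by -7.4 kcal/mol in the median, by -9.2 kcal/mol to -6.0 kcal/mol in eight of ten; among those counted, this step lies inside that span. On a further step of the class, the reaction energy at B3LYP-D3(BJ)/def2-SVP is estimated as the one at B3LYP/def2-SVP less 7.4 kcal/mol, usually to within 1.8 kcal/mol, as far as that span reaches from the median; such a margin covers the move from one level to the other and says nothing of the error left at the second. On this step: -82.4 kcal/mol less 7.4 kcal/mol gives -89.8 kcal/mol, against -89.6 kcal/mol at B3LYP-D3(BJ)/def2-SVP, 0.2 kcal/mol away, inside the margin.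

How often such an estimate holds was counted on some computed cases of the class; for further cases it may hold less often.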